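In `Br[C:1]([CH:6]=[CH2:9])=[CH2:7].COC(=O)OC[CH:4]=[O:3]>>COC(=O)OC[C@H:4]1[CH2:9][CH:6]=[C:1](Br)[CH2:7][O:3]1` two bonds have to be made, C9-C4 and C7-O3. C4-O3 drops to a single bond. C9-C6 and C1-C7 each drop to a single bond too, while C6-C1 rises to a double bond. Bromine stays on C1 and the side chain stays on C4.

As drawn, from left to right, this step is a hetero-Diels-Alder reaction of a diene with a heterodienophile.

The reacting atoms form a ring of six atoms at the transition state, and that transition state is exo. How high does it stand? And how far does that height depend on what is meant by the word barrier?

Unless something else is named, an energy here is an electronic energy at ωB97M-V/def2-TZVP on geometries from B3LYP-D3(BJ)/def2-SVP in the gas phase and a barrier is counted from the separated molecules. For this saddle point the calculation gives a barrier of 26.0 kcal/mol in electronic energy above the separated molecules at ωB97M-V/def2-TZVP//B3LYP-D3(BJ)/def2-SVP in the gas phase.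

That figure is bare electronic energy. What happens once the vibrations enter? Zero-point energy brings a barrier of 28.5 kcal/mol in electronic energy with zero-point energy above the separated molecules at ωB97M-V/def2-TZVP//B3LYP-D3(BJ)/def2-SVP in the gas phase. The next kind of energy yields a barrier of 27.5 kcal/mol in enthalpy above the separated molecules at ωB97M-V/def2-TZVP//B3LYP-D3(BJ)/def2-SVP in the gas phase.

And with entropy counted as well? The computed value is a barrier of 42.5 kcal/mol in free energy (harmonic, 1 atm) above the separated molecules at ωB97M-V/def2-TZVP//B3LYP-D3(BJ)/def2-SVP in the gas phase.

Soft vibrations can be handled differently. The treatment of low modes after Grimme gives each vibration an entropy between that of a harmonic oscillator and that of a free rotor, nearer the rotor the softer the vibration, and it leaves zero-point energy and enthalpy harmonic. This treatment yields a barrier of 43.1 kcal/mol in free energy (low modes after Grimme, 1 atm) above the separated molecules at ωB97M-V/def2-TZVP//B3LYP-D3(BJ)/def2-SVP in the gas phase.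

What remains among the kinds of energy is the standard state. The harmonic treatment now comes to a barrier of 40.6 kcal/mol in free energy (harmonic, 1 M) above the separated molecules at ωB97M-V/def2-TZVP//B3LYP-D3(BJ)/def2-SVP in the gas phase. The treatment of low modes comes to a barrier of 41.2 kcal/mol in free energy (low modes after Grimme, 1 M) above the separated molecules at ωB97M-V/def2-TZVP//B3LYP-D3(BJ)/def2-SVP in the gas phase.

Does the electronic barrier itself depend on the method, with the structures held fixed? One set of structures, the saddle point and the minima on both sides as optimised at B3LYP-D3(BJ)/def2-SVP, gives a barrier in electronic energy above the separated molecules in the gas phase of 19.0 kcal/mol at B3LYP-D3(BJ)/def2-SVP, 26.0 kcal/mol at M06-2X/def2-TZVP, 17.3 kcal/mol at PBE0-D3(BJ)/def2-SVP, 22.6 kcal/mol at ωB97X-D/def2-SVP and 26.0 kcal/mol at ωB97M-V/def2-TZVP.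

How does each method stand against the one that made the geometries? With B3LYP-D3(BJ)/def2-SVP as the reference, M06-2X/def2-TZVP//B3LYP-D3(BJ)/def2-SVP gives a barrier, counted from the separated molecules, that is 7.0 kcal/mol higher, in electronic energy in the gas phase. In the same comparison, with B3LYP-D3(BJ)/def2-SVP as the reference, PBE0-D3(BJ)/def2-SVP//B3LYP-D3(BJ)/def2-SVP gives a barrier, counted from the separated molecules, that is 1.7 kcal/mol lower, in electronic energy in the gas phase. The third comparison is this: with B3LYP-D3(BJ)/def2-SVP as the reference, ωB97X-D/def2-SVP//B3LYP-D3(BJ)/def2-SVP gives a barrier, counted from the separated molecules, that is 3.6 kcal/mol higher, in electronic energy in the gas phase.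

Last comes the medium: what does a continuum do to the climb? With the polar solvent, the barrier, counted from the separated molecules, rises by 2.8 kcal/mol on the way from the gas phase into a conductor-like polarizable continuum model of acetonitrile, at B3LYP-D3(BJ)/def2-SVP, in electronic energy, and the barrier, counted from the separated molecules, rises by 2.3 kcal/mol on the way from the gas phase into the SMD (solvation model based on density) continuum model of acetonitrile, at B3LYP-D3(BJ)/def2-SVP, in electronic energy. With the other solvent, the barrier, counted from the separated molecules, rises by 1.5 kcal/mol on the way from the gas phase into a conductor-like polarizable continuum model of toluene, at B3LYP-D3(BJ)/def2-SVP, in electronic energy, and the barrier, counted from the separated molecules, rises by 1.3 kcal/mol on the way from the gas phase into the SMD (solvation model based on density) continuum model of toluene, at B3LYP-D3(BJ)/def2-SVP, in electronic energy.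

Where does the step lead, once the ring has closed?

The path has a reaction energy that comes to -25.9 kcal/mol in electronic energy between the minima at the two ends of the path at B3LYP-D3(BJ)/def2-SVP in the gas phase.

The step shows a reaction energy that comes to -27.0 kcal/mol in electronic energy between the minima at the two ends of the path at ωB97M-V/def2-TZVP//B3LYP-D3(BJ)/def2-SVP in the gas phase.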